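A: Look at the groups in `C([N:5](C)Cc1ccccc1)C[C@@H](c1ccc2ccccc2c1)C.[CH3:2][Br:9]>>c1cc2c(ccc(c2)[C@H](CC[N+:5](Cc2ccccc2)([CH3:2])C)C)cc1.[Br-:9]`. N5 carries a methyl group, a benzyl group and an alkyl chain bearing a naphthyl group, and C2 carries three hydrogens and Br9.

B: Which bonds have to change?

A: N5-C2 forms and C2-Br9 breaks. In the product N5 bears four carbon groups and a formal positive charge, and Br9 stands alone as bromide. What happens here is a substitution of halide by a tertiary amine.

B: What would one expect from these structures alone?

A: The forecaster reasoned that two neutral partners would have to pay for their charge separation within the pair. It expected a late transition state, with C2-Br9 clearly stretched and N5-C2 long but forming. The forecaster thought bromide would be a good leaving group and the tertiary amine a strong nucleophile. Both effects should bring the barrier down. It also expected some weak contacts with the rings to be lost, and that should raise the barrier slightly.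

B: What are the lengths?

A: The computation gives C2-Br9 of length 1.94 Å in the path's first minimum and an N5-C2 distance of 1.50 Å at the path's end. Between those two pictures lie lengths of 1.98 Å for N5-C2 and 2.46 Å for C2-Br9 at the saddle. Those lengths come with N5-C2-Br9 at 177° at the transition state. The blind forecast of 2.08 Å for N5-C2 at the transition state came out 0.10 Å too long. The guess of 2.45 Å for C2-Br9 was 0.01 Å too short.

B: How much bonding is there in that structure?

A: GFN2-xTB yielded both the charges and the Wiberg bond orders. The saddle point has a bond order of 0.37 for N5-C2 at the saddle and a bond order of 0.57 for C2-Br9.

B: Which partner gives electrons?

A: The substrate has given up charge at the saddle point, and the bromomethane has taken up charge at the transition state.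

B: How high is the step?

A: Both geometries and energies were computed with OrbMol v2, a neural network potential. The measure is gas-phase electronic energy, from the partners' complex, unless noted. The climb comes out as a 24.4 kcal/mol barrier. The blind guess of 18.0 kcal/mol for the barrier turned out 6.4 kcal/mol too low. The barrier belongs to one initial conformer. The potential was fitted to ωB97M-V in def2-TZVPD.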